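Good, let us begin at the reactant end of the path, before any bond has started to change. You have the whole step in one line, with labels on the reacting atoms: `CO[C:5]1=[N:4][C@@H:7](c2ccc(C(F)(F)F)cc2)[CH2:2]1>>CO[C:5](/[N:4]=[CH:7]/c1ccc(C(F)(F)F)cc1)=[CH2:2]`.

As drawn, from left to right, this step is a four-electron ring opening of a 1-azetine.

Take the left side of that line, `CO[C:5]1=[N:4][C@@H:7](c2ccc(C(F)(F)F)cc2)[CH2:2]1`, and walk round the ring with me. What do you find? There are four ring atoms, C5, N4, C7 and C2, in that order, and C2 is bonded back to C5. C5-N4 is the double bond of the ring. The other three ring bonds, N4-C7, C2-C7 and C2-C5, are drawn single.

What does each ring atom carry? C5 bears a methoxy group, joined through its oxygen, and it has no hydrogen. N4 carries no substituent: its only neighbours are C5 and C7. C2 is a methylene carbon with two hydrogens. C7 carries one hydrogen and a phenyl ring, and that ring has a trifluoromethyl group in the para position. C7 is also the stereocentre of the drawn reactant.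

Now look at the right side, `CO[C:5](/[N:4]=[CH:7]/c1ccc(C(F)(F)F)cc1)=[CH2:2]`. Where has the ring gone? The same four atoms now form an open chain, C2, C5, N4, C7. C2-C7 breaks, and that is the one connection lost. C2-C5 rises to a double bond. N4-C7 rises to a double bond. C5-N4 drops to a single bond. So you count one bond broken, none formed and three that change their order.

Does any group move? Check the atoms one by one. The methoxy group stays on C5, and the aryl ring and the single hydrogen stay on C7. C2 keeps both of its hydrogens and becomes a methylene end. The product therefore reads, from one end of the chain to the other, as a methylene end on C5, the methoxy group on that same carbon, N4 as the link, and C7 with its aryl ring at the far end of the carbon-nitrogen double bond.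

How far a bond has come means the share that it has made of its change in Wiberg bond order between the path's two ends; energies are electronic, at B3LYP-D3(BJ)/def2-SVP, in the gas phase, counted from the minimum at the reactant end of the path. The barrier comes to 29.2 kcal/mol, the reaction energy to -0.9 kcal/mol. At the saddle point C2-C7 measures 2.16 Å (bond order 0.53). There the breaking bond has come 49% of its way; in its class, 284 steps computed alike, the median is 46% and eight of ten lie between 44% and 50%: this step lies at the upper edge of that span, within a point of its end. These steps split at their median reaction energy, -6.2 kcal/mol: the more downhill half has its saddle points at a median of 45%, the other half at 47%: in this class the bonds have come less far at the saddle points of the more downhill steps; this step is of the less downhill half. Beside two other classes computed alike, from the most downhill on, each with its median reaction energy and the median of how far the bonds have come at its saddle points: 274 steps of the kind a retro-Diels-Alder loss of dinitrogen from a 3,6-dihydropyridazine to a diene: -31.5 kcal/mol, 38%; 209 steps of the kind a four-electron ring opening of a 2H-oxete: -27.6 kcal/mol, 48%; this step's own class, 284 steps: -6.2 kcal/mol, 46%. In this step's class the bonds have come within 4 points of the class's median in eight of ten or more of the steps: so much to allow for on a next step of the class; less far the more downhill that next step is. With the geometries unchanged, a better level, ωB97M-V/def2-TZVP, gives this step a barrier of 34.6 kcal/mol and a reaction energy of +5.8 kcal/mol. In electronic energy the path therefore ends above its start, not below. At ωB97M-V/def2-TZVP the median reaction energy for this step's class would be about -1 kcal/mol in place of -6.2 kcal/mol.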